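Good, let us read this one straight from the drawings, and you tell me what you see. On the left you have `[CH2:1]=[N+:8]=[N-:2]`. C1 is a methylene end: it carries two hydrogens and no other group, and it is joined to N8, the middle nitrogen, which in turn is joined to N2, the terminal nitrogen. Next to it you have `COc1ccc(N=[C:6]=[S:5])cc1`. Here C6 sits between two heteroatoms, S5 on one side and a nitrogen on the other, and that nitrogen bears a benzene ring with a methoxy group at the opposite ring position.

Drawn as a whole, the step is `[CH2:1]=[N+:8]=[N-:2].COc1ccc(N=[C:6]=[S:5])cc1>>COc1ccc(/N=[C:6]2/[CH2:1][N:8]=[N:2][S:5]2)cc1`. The step drawn here, read from left to right, is a 1,3-dipolar cycloaddition of a diazo compound to an isothiocyanate.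

Now compare the two sides. Look at the product and walk round its new ring: C1, C6, S5, N2, N8, and back to C1. That is a ring of five atoms. Two bonds form, C1-C6 and N2-S5. In the same drawing C1-N8 drops to a single bond, and C6-S5 drops to a single bond. The nitrogen with the benzene ring stays on C6, now outside the ring, and the methoxy group stays where it was.

We need two conventions for the walk along the path. By bond order is meant the Wiberg bond order in the IAO basis, by charge the IAO charge. Unless something else is named, an energy here is an electronic energy at B3LYP-D3(BJ)/def2-SVP in the gas phase and a barrier is counted from the complex of the two partners.

Now fix your eye on C1-C6 and N2-S5, the two bonds that have to form. 2% of the way along the stretch of the path in which the bonds change, the electronic energy at B3LYP-D3(BJ)/def2-SVP in the gas phase lies 12.7 kcal/mol above the complex of the two partners; C1-C6 measures 2.61 Å (bond order 0.08), N2-S5 measures 3.07 Å (0.03).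

How high is the top of the climb? The calculation finds an 18.4 kcal/mol barrier at B3LYP-D3(BJ)/def2-SVP in the gas phase, in electronic energy, above the complex of the two partners. Beside it stands an 18.4 kcal/mol barrier at ωB97M-V/def2-TZVP//B3LYP-D3(BJ)/def2-SVP in the gas phase, in electronic energy, above the complex of the two partners.

Where on the path does that top lie? The transition state is reached at 31% of the stretch of the path in which the bonds change. And is that an early or a late transition state, judged by the bonds? Early or late is judged here by the bond orders: on average the two forming bonds have come 30% of their way at the transition state (early under 40%, late over 60%), which makes it early; the place on the way, in per cent of the stretch, is a second measure.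

Which of the two new bonds has come further by then? At the transition state, C1-C6 is further along than N2-S5. Do C1-C6 and N2-S5 change together, or one after the other? Along the path N2-S5 lags behind C1-C6. Take each bond in turn. C1-C6 reaches half of its change at 33% of the stretch of the path in which the bonds change. N2-S5 reaches half of its change at 59% of that stretch. The path runs in one stage.

Now come back to C1-C6 and N2-S5. 75% of the way along the stretch of the path in which the bonds change, the electronic energy at B3LYP-D3(BJ)/def2-SVP in the gas phase lies 3.0 kcal/mol above the complex of the two partners; C1-C6 measures 1.57 Å (bond order 0.91), N2-S5 measures 2.35 Å (0.59). From the point at 75% of that stretch the energy has 9.3 kcal/mol yet to fall to the minimum at the product end of the path. The step has a reaction energy of -6.3 kcal/mol at B3LYP-D3(BJ)/def2-SVP in the gas phase, in electronic energy, between the minima at the two ends of the path. B3LYP-D3(BJ)/def2-SVP puts this step's reaction energy too high: on the same geometries ωB97M-V/def2-TZVP gives -13.3 kcal/mol.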